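`Br[c:9]1[cH:7][cH:1]o[cH:5]1.NC(=O)[CH:6]=[CH2:3]>>NC(=O)[C@H:6]1[C@H:1]2O[C@H:5]([C:9](Br)=[CH:7]2)[CH2:3]1`

`Br[c:9]1[cH:7][cH:1]o[cH:5]1.O=C[CH:6]=[CH2:3]>>O=C[C@@H:6]1[C@@H:1]2O[C@@H:5]([C:9](Br)=[CH:7]2)[CH2:3]1`

The two reactions drawn here belong to one class: read from left to right, each is a Diels-Alder reaction.

The carbamoyl member and the formyl member differ at one position, the group on C6: a carbamoyl group in the one, a formyl group in the other. The diene is the same molecule in both, a furan with bromine on C9; its ring runs through C1, C7, C9 and C5, and the oxygen joins C5 back to C1. The dienophile is acrylamide in the carbamoyl member and acrolein in the formyl member; its double bond joins C6, the carbon bearing the group, to C3, a methylene end. In both members two bonds form, C1-C6 and C5-C3, and no bond is drawn as breaking. Among the drawn double bonds, C1-C7 drops to a single bond, C9-C5 drops to a single bond, C6-C3 drops to a single bond, and C7-C9 rises to a double bond. The changed group sits directly on a reacting atom: C6 gains the new bond C1-C6, and the group itself takes part in no drawn bond change. Each product has a six-membered carbon ring of C1, C6, C3, C5, C9 and C7, bridged between C1 and C5 by the oxygen, with bromine on C9: a bicyclic amide in the carbamoyl member, a bicyclic aldehyde in the formyl member.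

The numbers compared are electronic energies in the gas phase; the two barriers have one kind of zero: the separated molecules; no structure is optimised anew for either level: the geometries are those of B3LYP-D3(BJ)/def2-SVP; which barrier is the lower is said only for gaps over 1.0 kcal/mol.

The carbamoyl member comes to a barrier of 14.4 kcal/mol at B3LYP-D3(BJ)/def2-SVP, the formyl member to one of 12.9 kcal/mol: the formyl member has the lower one, by 1.5 kcal/mol.

The barriers at B3LYP-D3(BJ)/def2-TZVP are 17.7 kcal/mol for the carbamoyl member and 16.2 kcal/mol for the formyl member: the formyl member has the lower one, by 1.5 kcal/mol.

With the change of level the carbamoyl member's barrier moves by +3.3 kcal/mol and the formyl member's by +3.3 kcal/mol; the gap, the formyl member's barrier less the carbamoyl member's, stays at -1.5 kcal/mol: no move, to the tenth.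

Taking the counted pairs of the class together, 3,505 pairs of 3,749 reactions, the sizes of the moves have these medians: 4.1 kcal/mol for a barrier, 0.3 kcal/mol for a gap; for eight of ten gaps the move is 0.7 kcal/mol or less; 2,051 of the pairs have a gap that is called at B3LYP-D3(BJ)/def2-SVP: at B3LYP-D3(BJ)/def2-TZVP the order is kept in 1,809 of these, turned round in 2 and too close to call in 240; this pair is among those counted.

For a further pair of this class, what the gap is at B3LYP-D3(BJ)/def2-SVP serves as the estimate at B3LYP-D3(BJ)/def2-TZVP, and 0.7 kcal/mol is what eight of ten keep within; a single barrier is another matter: its median move, 4.1 kcal/mol, is at least twice the gap's, 0.3 kcal/mol; these numbers are on the change of level alone, not on how true either level is.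

This pair's gap moves by 0.0 kcal/mol, within the 0.7 kcal/mol that eight of ten keep; and the order stands: the lower barrier is the formyl member's at B3LYP-D3(BJ)/def2-SVP and at B3LYP-D3(BJ)/def2-TZVP.

How often such an estimate holds was counted on some computed cases of the class; for further cases it may hold less often.

Each member's transition state is the exo one; the endo paths are not compared here.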